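Start with what hangs on the reacting atoms in `CC(=O)[C:2]#[N+:7][O-:9].OC[C:4]#[CH:6]>>CC(=O)[c:2]1[n:7][o:9][cH:6][c:4]1CO`. C2 is the carbon end of the nitrile oxide unit, and the acetyl group sits directly on it, with the carbonyl carbon one bond from C2. From C2 the unit runs through N7, which bears the formal plus charge, to O9, which bears the formal minus charge. C2 and O9 are the two ends of this three-atom chain. In the partner, `[CH:6]#[C:4]CO`, the triple bond joins C4 and C6. C4 is the inner alkyne carbon and carries the hydroxymethyl group; C6 is the terminal carbon and carries one hydrogen and nothing else. The hydroxyl oxygen stands two bonds from C4 and is outside the reacting atoms.

Now pair the ends. The product `CC(=O)[c:2]1[n:7][o:9][cH:6][c:4]1CO` shows which way round the partners meet: C2 is bonded to C4, and O9 is bonded to C6. So the acetyl group and the hydroxymethyl group end up on neighbouring ring carbons. Going round the product ring gives C2, N7, O9, C6, C4 and back to C2: five ring atoms, three of them carbon, with the nitrogen and the oxygen bonded to each other. That ring is an isoxazole, and its one ring hydrogen is the one C6 brought along.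

Count neighbours as a check. C2 goes from two to three, C4 from two to three, C6 from two to three, O9 from one to two, and N7 has two on both sides. Two bonds form, C2-C4 and O9-C6, and no bond breaks as drawn. Nothing leaves: every atom of both reactants is in the product, and the formal charges on N7 and O9 are gone. The transition state of this step has the reacting atoms in a ring of five atoms, C2, N7, O9, C6 and C4.

Each number in a solvent rests on single points at the gas-phase geometries, in electronic energy at B3LYP-D3(BJ)/def2-SVP, and is set against the gas phase; the barrier is counted from the complex of the two partners; up to 0.5 kcal/mol counts as about the same.

The calculation finds a barrier of 14.2 kcal/mol in the gas phase for this step.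

With the conductor-like model, acetonitrile raises the barrier by 0.7 kcal/mol; toluene raises it by 0.3 kcal/mol: the second counts as about the same as in the gas phase.

With SMD, acetonitrile raises the barrier by 1.0 kcal/mol; toluene raises it by 0.7 kcal/mol.

Which of the two continuum models is used, the conductor-like one or SMD, moves the barrier by no more than 0.5 kcal/mol for either solvent.

The charges are IAO charges.

The labelled atoms are C2, N7 and O9 of the nitrile oxide unit and C4 and C6 of the alkyne, and at them C2-C4 and O9-C6 form and C2-N7 and C4-C6, triple as drawn, become ring bonds of the product.

At the transition state the labelled atoms bear 0.24 e less charge, signs aside, than at the reactant end of the path.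

Take 100 steps computed alike whose labelled atoms bear over 0.10 e less charge, signs aside, at the transition state: acetonitrile in the conductor-like model lowers the barrier in 31 of them, leaves it about the same in 36 and raises it in 33; this step is among the 33 with the higher barrier; in SMD acetonitrile raises this step's barrier.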